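How high is the barrier to closing a ring across a carbonyl group? The reaction as drawn is `C[C:9]#[N+:3][S-:2].CO[C@@H](C)[CH:5]=[O:7]>>CO[C@@H](C)[C@@H:5]1[S:2][N:3]=[C:9](C)[O:7]1`. As drawn, from left to right, this step is a 1,3-dipolar cycloaddition of a nitrile sulfide to a carbonyl group. Partner A is `C[C:9]#[N+:3][S-:2]`, which bears S2, N3 and C9, and partner B is `CO[C@@H](C)[CH:5]=[O:7]`, which bears C5 and O7.

Begin with what the drawing settles. Partner A is a chain: a methyl group on C9, C9 triply bonded to N3, N3 bearing the formal plus charge, and S2 at the end bearing the formal minus charge. In partner B, C5 is the aldehyde carbon, doubly bonded to O7 and joined to a stereocentre that carries a methoxy group and a methyl group. Two bonds form: C9-O7 and S2-C5. The product holds a five-membered ring. C9-N3 is drawn triple on the left and double on the right; O7-C5 is drawn double on the left and single on the right.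

The drawing leaves the rest open. Does the path stop at an intermediate? How long are the new contacts at the saddle point, how far has each bond come, and which partner gives electrons?

As for an intermediate, the path runs in one stage. The saddle point, with a single imaginary frequency of 345i cm-1, has 2.00 Å for C9-O7 and 2.53 Å for S2-C5 at the transition state. The closed ring has C9-O7 at 1.37 Å at the product end of the path and S2-C5 at 1.87 Å.

Lengths need a measure of bonding beside them. By bond order is meant the Wiberg bond order in the IAO basis, by charge the IAO charge, at B3LYP-D3(BJ)/def2-SVP. For the bonds being made, C9-O7 stands at 27% of its change in bond order at the transition state, and S2-C5 stands at 39% of its change in bond order. The two forming bonds have made 33% of their change in bond order on average. And the bonds drawn as multiple on the left? They stand at a C9-N3 bond order of 2.26 and an O7-C5 bond order of 1.54. Where between the two ends does this point lie? The transition state is early.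

Now the electrons. The frontier orbitals offer two pairings, and the gap from the HOMO of partner A to the LUMO of partner B at B3LYP-D3(BJ)/def2-SVP, 4.7 eV, is smaller than the gap from the HOMO of partner B to the LUMO of partner A at B3LYP-D3(BJ)/def2-SVP, 6.7 eV. Does charge move that way at the saddle point? Partner A has given up 0.16 e of charge at the transition state, and partner B has taken up 0.16 e of charge at the transition state. S2 carries -0.15 e on S2 at the reactant end of the path and -0.02 e on S2 at the transition state.

That leaves the opening question. What follows is electronic energy at ωB97M-V/def2-TZVP on geometries from B3LYP-D3(BJ)/def2-SVP in the gas phase wherever nothing else is named, with each barrier counted from the complex of the two partners. The climb to the saddle point comes out as a barrier of 10.1 kcal/mol in electronic energy above the complex of the two partners at ωB97M-V/def2-TZVP//B3LYP-D3(BJ)/def2-SVP in the gas phase. Where does the step end? The step closes with a reaction energy of -34.8 kcal/mol in electronic energy between the minima at the two ends of the path at ωB97M-V/def2-TZVP//B3LYP-D3(BJ)/def2-SVP in the gas phase.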